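Which groups sit on or next to the reacting atoms of `CC(C)(C)[N:9]=[N+:2]=[N-:8].COC[CH:3]=[CH2:6]>>COC[C@H:3]1[N:9](C(C)(C)C)[N:2]=[N:8][CH2:6]1`? In the azide `CC(C)(C)[N:9]=[N+:2]=[N-:8]`, N9 is bonded to the central carbon of a tert-butyl group, a carbon with three methyl groups and no hydrogen. N2 is the middle nitrogen and carries the formal positive charge. N8 is the end nitrogen; it carries the formal negative charge and bears no substituent. In the alkene `[CH2:6]=[CH:3]COC`, C3 bears one hydrogen and a methoxymethyl group, whose methylene carbon stands between C3 and the ether oxygen. C6 is a methylene end with two hydrogens.

As drawn, from left to right, this step is a 1,3-dipolar cycloaddition of an azide to an alkene.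

Which atoms pair up? The labels join the two substituted ends: N9, with its tert-butyl group, bonds to C3, with its methoxymethyl group. The two unsubstituted ends, N8 and C6, bond to each other. Two bonds form, then: N9-C3 and N8-C6.

What becomes of the bonds already present? C3-C6 drops to a single bond, and N9-N2 drops to a single bond. N2-N8 is drawn double in the azide and double on the right-hand side, so the drawing shows no change in it. The formal charges on N2 and N8 are gone on the right-hand side.

What is new in the product `COC[C@@H:3]1[CH2:6][N:8]=[N:2][N:9]1C(C)(C)C`? It holds a five-membered ring of three nitrogens and two carbons, neutral as drawn. The tert-butyl group now stands on a ring nitrogen, N9, and the methoxymethyl group on a ring carbon, C3, which is a stereocentre drawn in one configuration. C6 is now a ring methylene bonded to N8.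

Counted from the separated molecules: electronic energies, gas phase, geometries from B3LYP-D3(BJ)/def2-SVP throughout.

Between B3LYP/def2-SVP and B3LYP-D3(BJ)/def2-SVP this step's barrier moves by -7.9 kcal/mol: from 20.2 kcal/mol to 12.3 kcal/mol.

Its class, 443 steps computed alike, has a median of -7.8 kcal/mol for that change, with eight of ten from -9.4 kcal/mol to -6.3 kcal/mol: this step lies inside that span.

What to allow for on a next step of this class computed alike: 1.6 kcal/mol around the barrier at B3LYP/def2-SVP with the class's median added, as in eight of ten or more of these steps.

For this step too the sum came within the allowance: 12.4 kcal/mol, 0.1 kcal/mol from its barrier at B3LYP-D3(BJ)/def2-SVP.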